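`C[C:2](=[CH2:1])[CH-:8][N+:9](c1ccc(C#N)cc1)=[CH2:6]>>C[C:2]1=[CH:8][N:9](c2ccc(C#N)cc2)[CH2:6][CH2:1]1`

`C[C:2](=[CH2:1])[CH-:8][N+:9](c1cccnc1)=[CH2:6]>>C[C:2]1=[CH:8][N:9](c2cccnc2)[CH2:6][CH2:1]1`

One class holds both reactions shown: taken from left to right as drawn, either one is a 1,5-electrocyclisation of a C-vinyl azomethine ylide.

The 4-cyanophenyl member and the 3-pyridyl member share one chain of five labelled atoms: C1, C2, C8, N9 and C6. On the left-hand side of each, this chain is open. The methylene carbon C1 is double-bonded to C2, which carries a methyl group and is joined to C8. C8 bears one hydrogen and a formal negative charge and is joined to N9, which bears a formal positive charge and is double-bonded to the methylene carbon C6. The right-hand side of each member is an uncharged five-membered ring. The new bond C6-C1 closes it, joining the two methylene ends of the chain. C8-C2 rises to a double bond, N9-C6 drops to a single bond, and C2-C1 drops to a single bond. The formal charges on C8 and N9 are gone. The one group changed is the ring on N9. In the 4-cyanophenyl member it is a phenyl ring with a cyano group opposite the point of attachment; in the 3-pyridyl member it is a pyridine ring whose nitrogen stands one ring carbon away from that point. On both sides this group sits directly on N9, an atom whose bonds change; the cyano group and the pyridine nitrogen lie further off.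

The level B3LYP-D3(BJ)/def2-SVP and electronic energy are common to the four reaction energies; structures are not part of the comparison: reactants and products are the gas-phase ones in both media; one definition serves both members: right-hand side less left-hand side, taken between the reactant and the product, each at its lowest located minimum; reaction energies are ranked with their signs, the more negative being the lower, and not ranked at 1.0 kcal/mol or less apart.

The 4-cyanophenyl member has a reaction energy of -49.7 kcal/mol in the gas phase, the 3-pyridyl member one of -46.6 kcal/mol; the 4-cyanophenyl member's reaction energy is the lower of the two, by 3.1 kcal/mol.

In a conductor-like polarizable continuum model of toluene, -50.1 kcal/mol is computed as the reaction energy of the 4-cyanophenyl member, -46.7 kcal/mol as that of the 3-pyridyl member; the difference comes to 3.4 kcal/mol, and the lower value belongs to the 4-cyanophenyl member.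

The 3-pyridyl member's reaction energy less the 4-cyanophenyl member's equals the energy of an exchange on paper, in which the 3-pyridyl member's reaction runs forwards and the 4-cyanophenyl member's backwards.

The shifts from the gas phase to the conductor-like model of toluene are -0.4 kcal/mol (the 4-cyanophenyl member) and -0.1 kcal/mol (the 3-pyridyl member); the difference was +3.1 kcal/mol and becomes +3.4 kcal/mol: a change of 0.3 kcal/mol.

For 154 counted pairs from 112 reactions of the class, the median shift of a reaction energy is 0.8 kcal/mol in size, the median change of a difference 0.4 kcal/mol; eight in ten differences change by 0.7 kcal/mol or less; for the 132 pairs that can be ranked in the gas phase, the ranking in the conductor-like model of toluene is the same in 125, reversed in none and too close to call in 7; the pairs counted for the class include this pair.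

If a further pair from the class is to be judged, estimate the difference in the conductor-like model of toluene by the one in the gas phase; eight times out of ten the two lie within 0.7 kcal/mol; of the 132 ranked pairs the ranking survives in 125; a difference changes by 0.4 kcal/mol in the median, a reaction energy on its own shifts by 0.8 kcal/mol: at least twice as much; the accuracy of the continuum model is not what these counts test.

The rule, applied to this pair, misses by 0.3 kcal/mol, within the 0.7 kcal/mol allowed; and the 4-cyanophenyl member keeps the lower reaction energy from the gas phase to the conductor-like model of toluene.

How often such an estimate holds was counted on some computed cases of the class; for further cases it may hold less often.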